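A benzene ring with a methoxymethyl group stands on one carbon of the reacting chain, and a chlorine atom stands on one carbon of the alkyne: `COCc1ccc([C:7]#[N+:6][S-:3])cc1.Cl[C:4]#[CH:8]>>COCc1ccc(-[c:7]2[n:6][s:3][cH:8][c:4]2Cl)cc1`.

The step drawn here, read from left to right, is a 1,3-dipolar cycloaddition of a nitrile sulfide to an alkyne.

What does the nitrile sulfide bring? In `COCc1ccc([C:7]#[N+:6][S-:3])cc1` the reacting atoms are joined in the order C7, N6, S3. C7 is triple-bonded to N6 and bears the benzene ring, whose methoxymethyl group stands para to C7. N6 carries the formal positive charge and no further group. S3 carries the formal negative charge and is bonded to N6 alone.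

What does the alkyne bring? In `Cl[C:4]#[CH:8]` two carbons, C4 and C8, share a triple bond. C4 bears the chlorine atom and C8 bears a hydrogen atom, and neither carbon carries anything else.

Which new bonds join the two molecules? Two bonds form in the same step: C7-C4 and S3-C8. The carbon end of the nitrile sulfide thus joins the chlorine-bearing carbon, and the sulfur end joins the hydrogen-bearing carbon.

What becomes of the two triple bonds? C7-N6 and C4-C8 remain bonds between the same atoms, and the product draws each of them as a ring bond, no longer a triple bond.

What is new in the product? `COCc1ccc(-[c:7]2[n:6][s:3][cH:8][c:4]2Cl)cc1` holds a five-membered ring of one sulfur, one nitrogen and three carbons. The benzene ring stands on C7, the chlorine atom on the neighbouring C4 and the hydrogen atom on C8, and the formal charges are gone.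

Counted from the separated molecules: electronic energies, gas phase, geometries from B3LYP-D3(BJ)/def2-SVP throughout. This step's barrier is 8.5 kcal/mol at B3LYP-D3(BJ)/def2-SVP and 12.3 kcal/mol at ωB97M-V/def2-TZVP: it moves by +3.8 kcal/mol. Of its class 298 steps are computed alike: for them that move has a median of +3.9 kcal/mol, and eight of ten lie between +3.2 kcal/mol and +5.3 kcal/mol: this step lies inside that span. A next step of this class computed alike: its barrier at B3LYP-D3(BJ)/def2-SVP plus the class's median, give or take 1.4 kcal/mol, is what to expect at ωB97M-V/def2-TZVP: it held in eight of ten or more of these steps. Held against this step: the sum, 12.4 kcal/mol, lies 0.1 kcal/mol from the barrier at ωB97M-V/def2-TZVP, 12.3 kcal/mol: inside the allowance.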